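The 4-nitrophenyl member is `C[C@H:1](c1ccc([N+](=O)[O-])cc1)[c:9]1[n:4][o:6][c:5](=O)[o:2]1>>C[C@H:1](c1ccc([N+](=O)[O-])cc1)[N:4]=[C:9]=[O:2].O=[C:5]=[O:6]` and the 4-methylphenyl member is `Cc1ccc([C@H:1](C)[c:9]2[n:4][o:6][c:5](=O)[o:2]2)cc1>>Cc1ccc([C@H:1](C)[N:4]=[C:9]=[O:2])cc1.O=[C:5]=[O:6]`. One class holds both reactions shown: taken from left to right as drawn, either one is a loss of carbon dioxide from a dioxazolone to an isocyanate (the Lossen type).

The 4-nitrophenyl member carries a nitro group where the 4-methylphenyl member carries a methyl group on the aryl ring; that is the single change between the two reactions. The left-hand side of each holds one molecule, with a five-membered ring of C9, N4, O6, C5 and O2. C5 bears a carbonyl oxygen outside the ring, and C9 is bonded to C1, which bears a hydrogen, a methyl group present in both members, and the aryl ring. The right-hand side of each holds two molecules: an isocyanate, with the chain C1, N4, C9, O2, and carbon dioxide, made up of C5, O6 and the carbonyl oxygen. One bond is new on the right-hand side: C1-N4 forms. Three bonds are gone: C1-C9 breaks, N4-O6 breaks and C5-O2 breaks. In the isocyanate, C9-O2 rises to a double bond; in carbon dioxide, O6-C5 rises to a double bond. The changed group stands on the ring carbon para to the one bonded to C1, on the left-hand side and on the right-hand side. On each side that places it further off from the atoms whose bonds change, with the aryl ring between the group and C1.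

Either member's reaction energy is a difference between the separate, relaxed molecules of the two sides: right-hand side less left-hand side; a difference of 1.0 kcal/mol or less is too close to call; above that, the lower reaction energy is the more negative or less positive one; the same structures, those optimised in the gas phase, are used in both media; the reaction energies compared are electronic ones, from the single level B3LYP-D3(BJ)/def2-SVP. In the gas phase the 4-nitrophenyl member shows a reaction energy of -40.9 kcal/mol, the 4-methylphenyl member one of -39.6 kcal/mol; the two differ by 1.3 kcal/mol, with the 4-nitrophenyl member the lower. In a conductor-like polarizable continuum model of acetonitrile the reaction energy of the 4-nitrophenyl member is -39.4 kcal/mol and that of the 4-methylphenyl member -38.4 kcal/mol; the two differ by 1.0 kcal/mol: too close to call. On paper, the 4-methylphenyl member's reaction forwards and the 4-nitrophenyl member's backwards add up to an exchange, whose energy is the 4-methylphenyl member's reaction energy less the 4-nitrophenyl member's. On going from the gas phase to the conductor-like model of acetonitrile the reaction energy of the 4-nitrophenyl member shifts by +1.5 kcal/mol, the one of the 4-methylphenyl member by +1.2 kcal/mol: the difference goes from +1.3 kcal/mol to +1.0 kcal/mol, a change of 0.3 kcal/mol. From 190 reactions of this class 269 pairs were formed and counted: a pair's difference changes by a median of 0.2 kcal/mol, against 1.1 kcal/mol for a reaction energy alone, both as sizes; in eight pairs out of ten the change is 0.5 kcal/mol or less; a lower member can be named in the gas phase in 104 pairs: in the conductor-like model of acetonitrile the same member is lower in 96, the other in none, and the call is too close in 8; that count includes this pair. For one more pair from the class, the difference in the gas phase is kept as the estimate in the conductor-like model of acetonitrile, with 0.5 kcal/mol either way covering eight cases out of ten; of the 104 ranked pairs the ranking survives in 96; one reaction energy alone shifts by 1.1 kcal/mol in the median, at least double the 0.2 kcal/mol of a difference; the accuracy of the continuum model is not what these counts test. This pair: a change of 0.3 kcal/mol in the difference, within the 0.5 kcal/mol that covers eight pairs in ten; and a ranking is possible in the gas phase (the 4-nitrophenyl member lower) but not in the conductor-like model of acetonitrile.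

How often such an estimate holds was counted on some computed cases of the class; for further cases it may hold less often.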